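Look at the two reactants as drawn before you think about any energy. The methyl member is `C=[C:7]([C:3](C)=O)/[C:8](N)=[N:4]/C` and the hydrogen member is `[H]/[N:4]=[C:8](\N)[C:7](=C)[C:3](C)=O`. In both, C7 carries a terminal methylene group, the acetyl carbon C3 and the amidine carbon C8. C8 carries an amino group and is doubly bonded to N4. What has to happen? The acetyl group moves across: C3-N4 forms and C3-C7 breaks. The drawn product, `C=[C:7]=[C:8](N)[N:4](C)[C:3](C)=O` for the methyl member, is an allene with an amide nitrogen on it. The four reacting atoms C3, C7, C8 and N4 close a ring of four atoms at the transition state.

Where does the one change sit? On N4 itself, an atom that receives a new bond. One member has a methyl group there, the other a hydrogen. Everything else is identical.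

What would you expect from the structures alone? The forecaster reasoned that the step is an attack of the lone pair on N4 at the carbonyl carbon C3. It reasoned that a methyl group on N4 should release electrons and make the nitrogen the better nucleophile. The forecaster thought that the amide with methyl on nitrogen would be somewhat stabilised, and that part of this would be felt at the transition state. Against this, the forecaster held that the methyl group on N4 would come close to the acetyl methyl group, and it expected this cost to be smaller than the electronic gain. The methyl member was therefore expected to have the lower barrier, by a small gap.

Now you need energies, and a convention for them: the level is ωB97M-V/def2-TZVP//B3LYP-D3(BJ)/def2-SVP in the gas phase and the energies are given in electronic energy, unless something else is named; a barrier is counted from the minimum at the reactant end of the path. On the two barriers: the blind forecast that the methyl member would have the lower barrier holds: the barrier in electronic energy above the minimum at the reactant end of the path at ωB97M-V/def2-TZVP//B3LYP-D3(BJ)/def2-SVP in the gas phase for the hydrogen member, 48.7 kcal/mol, is higher than that for the methyl member, 45.1 kcal/mol. Stated as a difference, the barrier in electronic energy above the minimum at the reactant end of the path at ωB97M-V/def2-TZVP//B3LYP-D3(BJ)/def2-SVP in the gas phase of the methyl member lies 3.6 kcal/mol below that of the hydrogen member. On the size of it: the blind forecast of 1.5 kcal/mol for the gap by which the methyl member would lie below the other, both barriers taken in electronic energy above the minimum at the reactant end of the path at ωB97M-V/def2-TZVP//B3LYP-D3(BJ)/def2-SVP in the gas phase, came out 2.1 kcal/mol too small.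

Next, the transition states. A word on terms: by bond order is meant the Wiberg bond order in the IAO basis, by charge the IAO charge, at B3LYP-D3(BJ)/def2-SVP. The changed group stands on N4. What charge sits there? The calculation finds that the charge on N4 at the transition state of the methyl member, -0.16 e, is more positive than that at the transition state of the hydrogen member, -0.33 e. And the rest of the four-atom ring? Here the calculation finds that the two members are about the same in the mean share of their change in bond order that the two forming and breaking bonds have made, the charge on C3, the charge on C7 and the synchronicity, all at the transition state.

Where does the step end for each member? According to the calculation, the reaction energy in electronic energy between the minima at the two ends of the path at ωB97M-V/def2-TZVP//B3LYP-D3(BJ)/def2-SVP in the gas phase for the hydrogen member, 13.8 kcal/mol, and that for the methyl member, 14.1 kcal/mol, are about the same.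

Finally, the barriers at the level of the geometries. There the calculation gives a barrier of 42.2 kcal/mol in electronic energy above the minimum at the reactant end of the path at B3LYP-D3(BJ)/def2-SVP in the gas phase for the methyl member. Beside it stands a barrier of 46.3 kcal/mol in electronic energy above the minimum at the reactant end of the path at B3LYP-D3(BJ)/def2-SVP in the gas phase for the hydrogen member.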